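`COC(OC)[S@:9](=O)[O:6][CH2:1][C:3](Cl)=[CH2:7]`

Five atoms form the ring in which the bonds change: S9, O6, C1, C3 and C7. The step as drawn is `COC(OC)[S@:9](=O)[O:6][CH2:1][C:3](Cl)=[CH2:7]>>COC(OC)[S:9](=O)([CH2:7][C:3](Cl)=[CH2:1])=[O:6]`. As drawn, from left to right, this step is a [2,3] rearrangement of an allyl sulfinate to an allyl sulfone.

Which bonds have to change? On the left, S9 carries a doubly bonded oxygen, the dimethoxymethyl group and O6, and O6 is joined to the methylene carbon C1. C1 is joined to C3, which bears the chlorine, and C3 is doubly bonded to the methylene end C7. On the right, S9 is bonded to C7. So C7-S9 forms and C1-O6 breaks. In the same step, C7-C3 drops to a single bond, C3-C1 rises to a double bond, and O6-S9 rises to a double bond.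

How long are the two reacting bonds at the transition state? The optimised structure has 2.53 Å for C7-S9 and 2.07 Å for C1-O6 at the transition state. For scale, the calculation places C1-O6 measuring 1.42 Å at the reactant end of the path and C7-S9 measuring 1.85 Å at the product end of the path.

How far has each bond come? By bond order is meant the Wiberg bond order in the IAO basis, by charge the IAO charge, at B3LYP-D3(BJ)/def2-SVP. C7-S9 stands at 31% of its change in bond order at the transition state, and C1-O6 stands at 64% of its change in bond order. C1-O6 is further along than C7-S9 at the transition state. As for the sequence, along the path C7-S9 lags behind C1-O6.

What does the stretching look like in the motion across the saddle point? The computed structure has a single imaginary frequency of 304i cm-1, and of the stretching of the two forming and breaking bonds in the imaginary mode, C1-O6 makes up 84%.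

What has happened to the three bonds of the ring that stay intact? The same structure has a C3-C1 bond order of 1.40 at the transition state, an O6-S9 bond order of 1.03 and a C7-C3 bond order of 1.48.

Where does the charge go as O6 parts from C1? The calculation places O6 with a charge of -0.57 e at the reactant end of the path and O6 with a charge of -0.75 e at the transition state. Beside it stand S9 with a charge of 1.09 e at the reactant end of the path and S9 with a charge of 1.27 e at the transition state.

Is there an intermediate on the way, and where between the two ends does the transition state lie? The path runs in one stage. The two forming and breaking bonds have made 48% of their change in bond order on average at the transition state, and the transition state is central.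

How high is the climb, and where does the step end? Unless something else is named, an energy here is a free energy (low modes after Grimme, 1 atm) at PBE0-D3(BJ)/def2-TZVP on geometries from B3LYP-D3(BJ)/def2-SVP in the gas phase and a barrier is counted from the minimum at the reactant end of the path. The climb comes out in the calculation as a barrier of 27.2 kcal/mol at PBE0-D3(BJ)/def2-TZVP//B3LYP-D3(BJ)/def2-SVP in the gas phase, in free energy (low modes after Grimme, 1 atm), above the minimum at the reactant end of the path. The sulfone end of the step stands at a reaction energy of -12.6 kcal/mol at PBE0-D3(BJ)/def2-TZVP//B3LYP-D3(BJ)/def2-SVP in the gas phase, in free energy (low modes after Grimme, 1 atm), between the minima at the two ends of the path.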